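Take the step as drawn, and look first at what sits on the reacting atoms: `C[Se@@:6](=[O:3])[C:4](C)(C)[CH2:8]CC(=O)C(F)(F)F>>C[Se:6][OH:3].C[C:4](C)=[CH:8]CC(=O)C(F)(F)F`.

As drawn, from left to right, this step is a selenoxide syn elimination.

What do you find on Se6? A methyl group, a double bond to O3 and a single bond to C4. And on C4? Two methyl groups, with C8 as its other neighbour. C8 carries two hydrogens, H8 among them, and a methylene group that leads on to a ketone carbonyl capped by a trifluoromethyl group.

Which bonds change? H8 passes from C8 to O3: the H8-C8 bond breaks and H8-O3 forms. C4-Se6 breaks in the same step, Se6-O3 drops to a single bond, and C8-C4 rises to a double bond.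

What comes out? Two molecules. One is `C[Se:6][OH:3]`, where Se6 bears a methyl group and O3, and O3 bears the former H8. The other is the alkene `C[C:4](C)=[CH:8]CC(=O)C(F)(F)F`, with two methyl groups on C4 and, on C8, one hydrogen and the methylene group toward the ketone.

No structure was relaxed in a solvent model: each such model acts on the gas-phase geometries as they are; barriers are told in electronic energy, at B3LYP-D3(BJ)/def2-SVP; every barrier is taken from the reactant at its lowest located minimum.

The barrier of this step is 16.9 kcal/mol in the gas phase, 18.2 kcal/mol in a conductor-like polarizable continuum model of toluene: the change of medium shifts the barrier by +1.3 kcal/mol.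

Across the 134 steps counted in this class, eight of ten shifts lie from +0.4 kcal/mol to +1.5 kcal/mol, around a median of +1.1 kcal/mol; this step, itself counted, lies within that span.

With a further step of the class in view, its barrier in the gas phase plus 1.1 kcal/mol stands for the one in the conductor-like model of toluene; the margin that goes with the estimate is 0.7 kcal/mol, the farthest that the span runs from its median; the margin is as wide as the shift scatters in the class and says nothing of a model's accuracy; the margin of this class is larger than half of its median shift (0.7 kcal/mol against 1.1 kcal/mol): in eight of ten counted steps the barrier shifts the same way, by +0.4 kcal/mol at one end and +1.5 kcal/mol at the other.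

On the present step 16.9 kcal/mol plus 1.1 kcal/mol comes out at 18.0 kcal/mol, while the conductor-like model of toluene gives 18.2 kcal/mol, so that 0.2 kcal/mol lies between the two, inside the margin; had nothing been added, 1.3 kcal/mol would lie between the two. This step's gas-phase barrier is better taken from ωB97M-V/def2-TZVP, which on the same geometries gives 25.3 kcal/mol.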